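`O=[N+]([O-])c1ccc([C:6]2=[CH:4][C@@H:8]3[C:1](C(F)(F)F)=[CH:11][C@H:2]2[C:5](=O)[O:7]3)cc1>>O=[C:5]=[O:7].O=[N+]([O-])c1ccc(-[c:6]2[cH:2][cH:11][c:1](C(F)(F)F)[cH:8][cH:4]2)cc1`

`CS[C:6]1=[CH:4][C@H:8]2[C:1](C(F)(F)F)=[CH:11][C@@H:2]1[C:5](=O)[O:7]2>>O=[C:5]=[O:7].CS[c:6]1[cH:2][cH:11][c:1](C(F)(F)F)[cH:8][cH:4]1`

Each of the two reactions drawn here, read from left to right, is a retro-Diels-Alder loss of carbon dioxide from the bicyclic adduct of a 2-pyrone and an alkyne.

One change between the two: the group on C6. In the 4-nitrophenyl member it is a para-nitrated phenyl ring bound through carbon; in the methylthio member it is a methylthio group bound through sulfur. Everything else in the drawings is identical, labels included, except that the reactants' bicyclic skeletons are drawn as mirror images, which has no bearing on the barriers.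

Each reactant is a six-membered carbon ring with two ring double bonds, spanned by a lactone bridge. Reading the labels: C2 and C8 are the bridgeheads, C6 and C4 share one double bond, and C1 and C11 share the other. C5 is the carbonyl carbon, and O7 ties it to C8. A trifluoromethyl group stands on C1 in both members.

Two bonds break, C2-C5 and C8-O7, and no new bond is drawn between separate fragments. The bridge leaves as carbon dioxide, in which O7-C5 rises to a double bond. The six carbons C6, C2, C11, C1, C8 and C4 stay behind as a benzene ring.

C6 belongs to neither broken bond. It is bonded to C2, the atom at which C2-C5 breaks, so the varied group sits next to a reacting atom.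

The second product carries the trifluoromethyl group para to the varied group: a biaryl for the 4-nitrophenyl member, an aryl methyl sulfide for the methylthio member.

The geometries come from B3LYP-D3(BJ)/def2-SVP for both levels; the kind of energy and the medium stay the same throughout: electronic energy, in the gas phase; gaps of 1.0 kcal/mol or less are left uncalled; for either member a barrier is the height above the reactant at its lowest located minimum.

The barriers at B3LYP-D3(BJ)/def2-SVP are 14.4 kcal/mol for the 4-nitrophenyl member and 12.4 kcal/mol for the methylthio member: the methylthio member has the lower barrier, by 2.0 kcal/mol.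

The 4-nitrophenyl member's barrier stands at 12.8 kcal/mol and the methylthio member's at 11.0 kcal/mol at B3LYP-D3(BJ)/def2-TZVP; the methylthio member's is the lower by 1.8 kcal/mol.

From B3LYP-D3(BJ)/def2-SVP to B3LYP-D3(BJ)/def2-TZVP the 4-nitrophenyl member's barrier moves by -1.6 kcal/mol and the methylthio member's by -1.4 kcal/mol; the gap between the two, counted as the methylthio member's barrier less the 4-nitrophenyl member's, changes from -2.0 kcal/mol to -1.8 kcal/mol, by 0.2 kcal/mol.

Among 329 counted pairs that 247 reactions of the class form, a barrier's move has a median size of 1.6 kcal/mol, a gap's move one of 0.2 kcal/mol, and eight of ten gaps move by no more than 0.3 kcal/mol; of the 129 pairs with a called gap at B3LYP-D3(BJ)/def2-SVP the order is the same at B3LYP-D3(BJ)/def2-TZVP for 111, the other way round for none and too close to call for 18; this pair is one of those counted.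

As for a further pair of this class, carry the gap over from B3LYP-D3(BJ)/def2-SVP to B3LYP-D3(BJ)/def2-TZVP unchanged and allow 0.3 kcal/mol, which covers eight cases of ten; against a gap's 0.2 kcal/mol, a barrier's own median move is 1.6 kcal/mol: twice as much or more; none of these numbers says how accurate either level is.

For this pair the gap's move is 0.2 kcal/mol: within the 0.3 kcal/mol that covers eight cases of ten; and the order stands: the lower barrier is the methylthio member's at B3LYP-D3(BJ)/def2-SVP and at B3LYP-D3(BJ)/def2-TZVP.

How often such an estimate holds was counted on some computed cases of the class; for further cases it may hold less often.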